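Look at which groups sit on the reacting atoms in `O=[N+]([O-])/[CH:7]=[CH:4]/[CH:5]=[CH2:9].CC[C:1](C=O)=[CH2:6]>>CC[C@@:1]1(C=O)[CH2:9][CH:5]=[CH:4][C@H:7]([N+](=O)[O-])[CH2:6]1`. C7 carries the nitro group, C4 and C5 carry hydrogen, and C9 is a methylene end. On the other partner, C1 carries an ethyl group and a formyl group, and C6 is a methylene end. What must change? Two bonds form, C9-C1 and C7-C6. You can also read off that C5-C4 rises to a double bond, while C9-C5, C4-C7 and C1-C6 each drop to a single bond. The drawn product is a six-membered ring, and C1 ends up as a quaternary carbon.

As drawn, from left to right, this step is a Diels-Alder reaction.

What would you forecast from the drawing alone? The forecaster reasoned that the nitro group and the formyl group left both partners electron-poor. It expected a poor orbital match. The forecaster mistook C7 for the diene's electrophilic end, which is really the far carbon C9, and so argued that C7 and C6 were both electrophilic ends that would pair badly. The ethyl group on C1 was thought to push the barrier up further. The forecaster judged that trading two pi bonds for two sigma bonds would be strongly downhill. It expected the quaternary carbon at C1 to erode part of that gain.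

Now, how high is the barrier? First you have to fix what the word means: here the level is ωB97M-V/def2-TZVP//B3LYP-D3(BJ)/def2-SVP in the gas phase, energies are told in electronic energy and a barrier is measured from the separated molecules, save where something else is named. The calculation gives a barrier that comes to 19.1 kcal/mol above the separated molecules, in electronic energy at ωB97M-V/def2-TZVP//B3LYP-D3(BJ)/def2-SVP in the gas phase.

The blind forecast of 25.0 kcal/mol for the barrier in electronic energy above the separated molecules at ωB97M-V/def2-TZVP//B3LYP-D3(BJ)/def2-SVP in the gas phase proved 5.9 kcal/mol too high.

Counted from where, though? You have two possible zeros for two partners: the separated molecules, and the complex that they form. The same saddle point has a barrier that comes to 18.0 kcal/mol above the complex of the two partners, in electronic energy at ωB97M-V/def2-TZVP//B3LYP-D3(BJ)/def2-SVP in the gas phase. The barrier in electronic energy at B3LYP-D3(BJ)/def2-SVP in the gas phase counted from the complex of the two partners and that counted from the separated molecules lie 0.5 kcal/mol apart, which counts as about the same. Keep basis-set superposition in mind: with a double-zeta basis, partners that sit close use each other's basis functions, so the complex and the saddle point both come out a few kcal/mol too low relative to the separated molecules.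

Next, hold the geometries fixed and change the method. What do you get? With the saddle point and the minima on both sides kept as optimised at B3LYP-D3(BJ)/def2-SVP, the barrier in electronic energy above the separated molecules in the gas phase comes to 12.2 kcal/mol at B3LYP-D3(BJ)/def2-SVP, 18.2 kcal/mol at ωB97X-D/6-311+G(d,p), 20.2 kcal/mol at ωB97X-D/def2-TZVP and 19.1 kcal/mol at ωB97M-V/def2-TZVP. How far does each of the two other functional and basis pairings move away from the method of the geometry? Set against B3LYP-D3(BJ)/def2-SVP, ωB97X-D/6-311+G(d,p)//B3LYP-D3(BJ)/def2-SVP raises the barrier, counted from the separated molecules, by 6.0 kcal/mol; both barriers are in electronic energy in the gas phase. Set against B3LYP-D3(BJ)/def2-SVP, ωB97X-D/def2-TZVP//B3LYP-D3(BJ)/def2-SVP raises the barrier, counted from the separated molecules, by 8.0 kcal/mol; both barriers are in electronic energy in the gas phase.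

And if you surround the molecules with a continuum? Two polar and two nonpolar settings are worth your attention here. Going from the gas phase to a conductor-like polarizable continuum model of acetonitrile at B3LYP-D3(BJ)/def2-SVP, in electronic energy, moves the barrier, counted from the separated molecules, by 0.2 kcal/mol: the two values count as about the same; going from the gas phase to the SMD (solvation model based on density) continuum model of acetonitrile at B3LYP-D3(BJ)/def2-SVP, in electronic energy, moves the barrier, counted from the separated molecules, by 0.3 kcal/mol: the two values count as about the same. Going from the gas phase to a conductor-like polarizable continuum model of toluene at B3LYP-D3(BJ)/def2-SVP, in electronic energy, moves the barrier, counted from the separated molecules, by 0.1 kcal/mol: the two values count as about the same; going from the gas phase to the SMD (solvation model based on density) continuum model of toluene at B3LYP-D3(BJ)/def2-SVP, in electronic energy, moves the barrier, counted from the separated molecules, by 0.6 kcal/mol: the two values count as about the same.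

Where does the step lead, finally? The path ends with a -39.6 kcal/mol reaction energy between the minima at the two ends of the path, in electronic energy at ωB97M-V/def2-TZVP//B3LYP-D3(BJ)/def2-SVP in the gas phase. The geometry's method gives a -35.1 kcal/mol reaction energy between the minima at the two ends of the path, in electronic energy at B3LYP-D3(BJ)/def2-SVP in the gas phase. The separated species show a -43.6 kcal/mol reaction energy between the separate, relaxed molecules of the two sides, in electronic energy at ωB97M-V/def2-TZVP//B3LYP-D3(BJ)/def2-SVP in the gas phase.

The blind forecast of -36.0 kcal/mol for the reaction energy in electronic energy between the separate, relaxed molecules of the two sides at ωB97M-V/def2-TZVP//B3LYP-D3(BJ)/def2-SVP in the gas phase proved 7.6 kcal/mol too high.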